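`O=[C:3]([N:2]=[N+:8]=[N-:4])[C:5]1(c2ccccn2)CC1>>[N:4]#[N:8].O=[C:3]=[N:2][C:5]1(c2ccccn2)CC1`

`COC[C:5]1([C:3](=O)[N:2]=[N+:8]=[N-:4])CC1>>COC[C:5]1([N:2]=[C:3]=O)CC1.[N:8]#[N:4]`

The two reactions shown share their class: either one, taken from left to right as drawn, is a Curtius rearrangement.

The single change between the two structures is one group: a 2-pyridyl ring in the 2-pyridyl member, a methoxymethyl group in the methoxymethyl member. On the left-hand side of each reaction stands one molecule, an acyl azide. It is built on a three-membered carbon ring, and the ring atom C5 bears the changed group and the carbonyl carbon C3. C3 in turn carries the azide chain of N2, N8 and N4. On the right-hand side stand two molecules, an isocyanate and dinitrogen. In the isocyanate, C5 bears N2, and N2 is joined to C3. The dinitrogen is made up of N8 and N4. The right-hand side has one new bond, C5-N2, which forms. Two bonds are gone: C5-C3 breaks and N2-N8 breaks. C3-N2 rises to a double bond, and N8-N4 rises to a triple bond. On both sides the changed group sits directly on C5, itself an atom whose bonds change. The 2-pyridyl group is joined there through the ring carbon next to the ring nitrogen, the methoxymethyl group through its methylene carbon.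

Lower means further towards the negative; at 1.0 kcal/mol or less apart, two reaction energies are too close to call; the four numbers rest on the structures optimised at B3LYP-D3(BJ)/def2-SVP, on which the harmonic frequencies are computed at the same level; either member's reaction energy is a difference between the separate, relaxed molecules of the two sides: right-hand side less left-hand side; the four reaction energies are computed at B3LYP-D3(BJ)/def2-SVP for the gas phase; the conditions behind a free energy are an ideal gas at 1 atm for each molecule, and 298.15 K; both reactions split one molecule into two; the entropy gained with the new free motion enters only the free energy, with a minus sign.

In electronic energy the reaction energy of the 2-pyridyl member is -42.4 kcal/mol and that of the methoxymethyl member -41.7 kcal/mol; the two differ by 0.7 kcal/mol: too close to call.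

In free energy the 2-pyridyl member shows a reaction energy of -56.1 kcal/mol, the methoxymethyl member one of -54.0 kcal/mol; the 2-pyridyl member's reaction energy is the lower of the two, by 2.1 kcal/mol.

On paper, the methoxymethyl member's reaction forwards and the 2-pyridyl member's backwards add up to an exchange, whose energy is the methoxymethyl member's reaction energy less the 2-pyridyl member's.

The shifts from electronic energy to free energy are -13.7 kcal/mol (the 2-pyridyl member) and -12.3 kcal/mol (the methoxymethyl member); the difference between the two changes by 1.4 kcal/mol, from +0.7 kcal/mol to +2.1 kcal/mol.

The count for this class covers 297 pairs built from 203 reactions: 0.4 kcal/mol is the median size of a difference's change, 12.7 kcal/mol that of a reaction energy's shift; in eight pairs out of ten the change is 0.8 kcal/mol or less; of 148 pairs with a lower member in electronic energy, that member is still the lower in free energy in 126, the other one in none, and the call is too close in 22; this pair is one of the pairs counted for the class.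

On a further pair from this class, carry the difference in electronic energy over unchanged; eight times out of ten the difference in free energy lies within 0.8 kcal/mol of that; of the 148 ranked pairs the ranking survives in 126; one reaction energy alone shifts by 12.7 kcal/mol in the median, at least double the 0.4 kcal/mol of a difference; the 0.8 kcal/mol reflects how the differences scatter, not how accurate the harmonic treatment is.

The rule, applied to this pair, misses by 1.4 kcal/mol, outside the 0.8 kcal/mol allowed; no ranking can be given in electronic energy; in free energy the 2-pyridyl member is the lower.

How often such an estimate holds was counted on some computed cases of the class; for further cases it may hold less often.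

The electronic reaction energies are better taken from ωB97M-V/def2-TZVP, which on the same geometries gives -51.6 kcal/mol for the 2-pyridyl member and -51.2 kcal/mol for the methoxymethyl member.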